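We stand at the reactant end of the path, and the board carries the whole step with its labels: `Clc1ccccc1[C:4]#[N+:1][O-:8].CO[C:3]#[CH:9]>>CO[c:3]1[o:8][n:1][c:4](-c2ccccc2Cl)[cH:9]1`. The step drawn here, read from left to right, is a 1,3-dipolar cycloaddition of a nitrile oxide to an alkyne.

Take the first molecule. C4 carries a benzene ring with a chlorine on the neighbouring ring carbon, and C4 is drawn triple-bonded to N1. N1 bears the formal positive charge and is bonded to O8, which bears the formal negative charge. In the second molecule, C3 holds a methoxy group, C9 holds a hydrogen, and a triple bond joins C3 and C9.

Across the arrow stands a ring of five atoms: O8, N1, C4, C9 and C3, in that order around the ring. Three of them, C4, N1 and O8, come from the first molecule; C3 and C9 come from the second. The methoxy group stays on C3 and the chlorinated benzene ring stays on C4. Reading round the ring, we see which two bonds must form: C4-C9 closes one side and O8-C3 closes the other. Two things stay open on the board: where the transition state lies, and how the two new bonds share out their change.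

We agree on our bookkeeping now. Energies are given in electronic energy at B3LYP-D3(BJ)/def2-SVP in the gas phase and a barrier is counted from the complex of the two partners, unless something else is named. Likewise, by bond order is meant the Wiberg bond order in the IAO basis.

Where on the path does the transition state lie? The transition state comes at 18% of the stretch of the path in which the bonds change. Is that early or late? Early or late is judged here by the bond orders: on average the two forming bonds have come 17% of their way at the transition state (early under 40%, late over 60%), which makes it early; the place on the way, in per cent of the stretch, is a second measure.

We put our fingers on C4-C9 and O8-C3. 18% into the stretch of the path in which the bonds change, the electronic energy at B3LYP-D3(BJ)/def2-SVP in the gas phase stands at 15.7 kcal/mol above the complex of the two partners; C4-C9 is 2.17 Å long (bond order 0.28), O8-C3 is 2.61 Å long (0.13).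

How high is this saddle point? The calculation finds a barrier of 15.7 kcal/mol in electronic energy above the complex of the two partners at B3LYP-D3(BJ)/def2-SVP in the gas phase. Right beside it stands a barrier of 19.1 kcal/mol in electronic energy above the complex of the two partners at ωB97M-V/def2-TZVP//B3LYP-D3(BJ)/def2-SVP in the gas phase.

Do the two new bonds change together or one after the other? Along the path O8-C3 lags behind C4-C9. In numbers, C4-C9 has made half of its change by 35% of the stretch of the path in which the bonds change, and O8-C3 has made half of its change by 63% of that stretch. The path runs in one stage.

We return once more to C4-C9 and O8-C3. 50% into the stretch of the path in which the bonds change, the electronic energy at B3LYP-D3(BJ)/def2-SVP in the gas phase stands at 7.2 kcal/mol below the complex of the two partners; C4-C9 is 1.67 Å long (bond order 0.89), O8-C3 is 2.27 Å long (0.43). The point at 50% of that stretch is not the path's end: its energy stands 72.3 kcal/mol above the minimum at the product end of the path. The whole step comes out with a -79.5 kcal/mol reaction energy in electronic energy between the minima at the two ends of the path at B3LYP-D3(BJ)/def2-SVP in the gas phase.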